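In `CC[C:4](/[CH:7]=[N:6]/C1CCCC1)=[N+:1]=[N-:5]>>CC[c:4]1[cH:7][n:6](C2CCCC2)[n:5][n:1]1`, one bond has to be made, N6-N5, and none has to be broken. In the reactant, C4 carries the ethyl group and the diazo unit, with N1 as its central nitrogen, formally positive, and N5 as the terminal nitrogen, formally negative. C7 links C4 to the imine nitrogen N6, which bears the cyclopentyl ring. Joining N5 to N6 closes a five-membered ring of C4, C7, N6, N5 and N1, and the product carries no formal charges. C7-C4, drawn single in the reactant, gains double-bond character. N6-C7, drawn double in the reactant, drops to a single bond in the ring, and so does C4-N1. As drawn, from left to right, this step is a ring closure of an alpha-diazoimine to a 1,2,3-triazole.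

The saddle point of this closure and the minima on both sides were optimised at B3LYP-D3(BJ)/def2-SVP, and every other level here is a single point on those structures. How high does the saddle point stand above the reactant minimum, what is the energy between the two minima, and how far do these two numbers differ from level to level? Here the level is B3LYP-D3(BJ)/def2-SVP in the gas phase, energies are told in electronic energy and a barrier is measured from the minimum at the reactant end of the path, save where something else is named. The climb to the saddle point amounts to a 6.7 kcal/mol barrier at B3LYP-D3(BJ)/def2-SVP in the gas phase, in electronic energy, above the minimum at the reactant end of the path. For the step as a whole the calculation gives a reaction energy of -24.9 kcal/mol at B3LYP-D3(BJ)/def2-SVP in the gas phase, in electronic energy, between the minima at the two ends of the path.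

The single points start with the level whose functional bears the name of the one used for the geometry. It yields a 7.6 kcal/mol barrier at B3LYP/6-31G(d)//B3LYP-D3(BJ)/def2-SVP in the gas phase, in electronic energy, above the minimum at the reactant end of the path. The step as a whole comes out with a reaction energy of -23.8 kcal/mol at B3LYP/6-31G(d)//B3LYP-D3(BJ)/def2-SVP in the gas phase, in electronic energy, between the minima at the two ends of the path. With B3LYP-D3(BJ)/def2-SVP as the reference, B3LYP/6-31G(d)//B3LYP-D3(BJ)/def2-SVP moves the barrier, counted from the minimum at the reactant end of the path, by no more than 0.9 kcal/mol, in electronic energy in the gas phase: the two values count as about the same.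

Another functional with another basis set comes next, and the closure then costs an 8.1 kcal/mol barrier at PBE0-D3(BJ)/def2-TZVP//B3LYP-D3(BJ)/def2-SVP in the gas phase, in electronic energy, above the minimum at the reactant end of the path. The two minima are separated by a reaction energy of -29.2 kcal/mol at PBE0-D3(BJ)/def2-TZVP//B3LYP-D3(BJ)/def2-SVP in the gas phase, in electronic energy, between the minima at the two ends of the path. With B3LYP-D3(BJ)/def2-SVP as the reference, PBE0-D3(BJ)/def2-TZVP//B3LYP-D3(BJ)/def2-SVP gives a barrier, counted from the minimum at the reactant end of the path, that is 1.4 kcal/mol higher, in electronic energy in the gas phase.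

The third functional name in the series brings an 8.7 kcal/mol barrier at ωB97M-V/def2-TZVP//B3LYP-D3(BJ)/def2-SVP in the gas phase, in electronic energy, above the minimum at the reactant end of the path. For the two ends of the closure it offers a reaction energy of -29.3 kcal/mol at ωB97M-V/def2-TZVP//B3LYP-D3(BJ)/def2-SVP in the gas phase, in electronic energy, between the minima at the two ends of the path. With B3LYP-D3(BJ)/def2-SVP as the reference, ωB97M-V/def2-TZVP//B3LYP-D3(BJ)/def2-SVP gives a barrier, counted from the minimum at the reactant end of the path, that is 2.0 kcal/mol higher, in electronic energy in the gas phase.

Two levels remain, which share one functional and differ in basis set, and they are taken one after the other. The first of them arrives at a 7.9 kcal/mol barrier at ωB97X-D/def2-SVP//B3LYP-D3(BJ)/def2-SVP in the gas phase, in electronic energy, above the minimum at the reactant end of the path. Its value for the whole step is a reaction energy of -31.1 kcal/mol at ωB97X-D/def2-SVP//B3LYP-D3(BJ)/def2-SVP in the gas phase, in electronic energy, between the minima at the two ends of the path. With B3LYP-D3(BJ)/def2-SVP as the reference, ωB97X-D/def2-SVP//B3LYP-D3(BJ)/def2-SVP gives a barrier, counted from the minimum at the reactant end of the path, that is 1.2 kcal/mol higher, in electronic energy in the gas phase. The second of the pair arrives at a 9.4 kcal/mol barrier at ωB97X-D/def2-TZVP//B3LYP-D3(BJ)/def2-SVP in the gas phase, in electronic energy, above the minimum at the reactant end of the path. For the whole step it has a reaction energy of -28.4 kcal/mol at ωB97X-D/def2-TZVP//B3LYP-D3(BJ)/def2-SVP in the gas phase, in electronic energy, between the minima at the two ends of the path. With B3LYP-D3(BJ)/def2-SVP as the reference, ωB97X-D/def2-TZVP//B3LYP-D3(BJ)/def2-SVP gives a barrier, counted from the minimum at the reactant end of the path, that is 2.7 kcal/mol higher, in electronic energy in the gas phase.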